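Which bonds have to be made and which broken on the way from the two molecules on the left to the one on the right of `[F:8][C:3][F:1].c1ccc([C:6]#[C:5]c2ccoc2)cc1>>c1ccc([C:6]2=[C:5](c3ccoc3)[C@:3]2([F:8])[F:1])cc1`?

Two bonds have to be made, C3-C5 and C3-C6, and both of them start at the same carbon, C3. Neither molecule on the left has a bond that is lost outright in the drawing. C6-C5 drops to a double bond from the triple bond of the left side. The step drawn here, read from left to right, is an addition of a singlet carbene to an alkyne (a cyclopropene forms).

Take the left side one molecule at a time. The carbene is difluorocarbene, `[F:8][C:3][F:1]`. Two fluorine atoms, F1 and F8, sit on its carbon C3, and it carries no hydrogen. The alkyne is `[C:6](#[C:5]c1ccoc1)c1ccccc1`, and each of its two triple-bonded carbons bears a ring of a different kind. A phenyl ring stands on C6. A furan ring stands on C5, joined through the ring carbon that lies one carbon away from the ring oxygen.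

The right side is a single molecule, `[F:8][C:3]1([F:1])[C:6](c2ccccc2)=[C:5]1c1ccoc1`. It holds a three-membered ring, and every atom of the left side is found in it, with nothing left over. All three species are drawn without formal charges. C3 goes from two neighbours to four. C5 and C6 each go from two neighbours to three.

Both reaction energies are taken between the separate, relaxed molecules of the two sides, the reactant side's energy being taken off the product side's; in this class two molecules become one; everything here is at B3LYP-D3(BJ)/def2-SVP in the gas phase, the geometries and harmonic frequencies too. This step's reaction energy: -57.7 kcal/mol in electronic energy, -54.1 kcal/mol with zero-point energy; the correction is +3.6 kcal/mol. The correction is a change in zero-point energy, the energy that every vibration keeps even at absolute zero: two molecules end as one, so free motion has turned into further vibrations, and the product side holds more zero-point energy. Class aside, over 22,029 computed steps in which two molecules become one, none larger than 28 non-hydrogen atoms, the correction has a median of +4.5 kcal/mol, and four in five lie between +3.4 kcal/mol and +5.6 kcal/mol; a step of an unknown class can go by this: add 4.5 kcal/mol to its electronic reaction energy, give or take 1.1 kcal/mol. That margin comes from the classes counted, most of them cycloadditions, and holds less often outside them. +3.7 kcal/mol is the median correction of 239 counted steps of this one class; four in five of them lie from +3.4 kcal/mol to +3.9 kcal/mol; this step lies inside that range. The finer rule puts the reaction energy with zero-point energy of a further step of the class at its electronic reaction energy plus 3.7 kcal/mol, margin 0.3 kcal/mol (how far that range reaches from its median); neither margin says how accurate a reaction energy is at this level: each measures the spread of the correction. Here the rule by the count of molecules yields -53.2 kcal/mol and the calculation -54.1 kcal/mol: a gap of 0.9 kcal/mol, inside that rule's margin of 1.1 kcal/mol. The class's rule on this step: -57.7 kcal/mol plus 3.7 kcal/mol gives -54.0 kcal/mol, 0.1 kcal/mol from the computed -54.1 kcal/mol, inside the class's margin of 0.3 kcal/mol; on this step the class's rule is the closer of the two.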